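Question: for the step `C[Si](C)(C)O[C:4]1=[CH:7][C:6](=O)[C@H:3]1C#N>>C[Si](C)(C)O/[C:4]([CH:7]=[C:6]=O)=[CH:3]\C#N`, which bonds change between the labelled atoms, and how high is the barrier? On C4 sits a trimethylsilyloxy group, bound to the ring through its oxygen. On C3 sit a cyano group and one hydrogen, and C3 is the one stereocentre of the reactant. C6 carries the carbonyl oxygen, and C7 carries one hydrogen. As drawn, from left to right, this step is an electrocyclic ring opening of a cyclobutenone to a vinylketene.

The reactant has a single ring, and that ring has four atoms, all of them carbon. Its members are joined in the order C3, C4, C7, C6, with C6 bound again to C3. As drawn, C7-C4 is the double bond of the ring, while C6-C7, C6-C3 and C4-C3 are single bonds. C6-C3, the bond between the carbonyl carbon and the carbon with the cyano group, breaks. It is the one bond lost in this step, and no new connection between atoms forms. C6-C7 rises to a double bond. C4-C3 rises to a double bond. C7-C4 drops to a single bond. The silicon stays on its oxygen, and that oxygen stays on C4; the cyano group stays on C3.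

The product `C[Si](C)(C)O/[C:4]([CH:7]=[C:6]=O)=[CH:3]\C#N` is an open chain with no ring. New in it is the ketene unit, in which C6 is doubly bound to both its oxygen and C7. Also new is the double bond C4-C3, which bears the trimethylsilyloxy group at C4 and the cyano group and hydrogen at C3. As drawn, the cyano group and the silyloxy oxygen stand on the same side of it, and C3 is no longer a stereocentre.

Counted from the minimum at the reactant end of the path; in this class one molecule passes through the saddle point; all at B3LYP-D3(BJ)/def2-SVP in the gas phase, the geometries and harmonic frequencies too. Vibrations keep half a quantum each even at absolute zero: the zero-point energy; its change on the way to the saddle point goes into the barrier. A correction of -1.5 kcal/mol leads from 14.6 kcal/mol in electronic energy to 13.1 kcal/mol with zero-point energy. 96 reactions counted for the class: a median correction of -1.6 kcal/mol, four in five between -1.8 kcal/mol and -1.4 kcal/mol. Taking 1.6 kcal/mol off the electronic barrier of each of these reactions gave the one with zero-point energy to within 0.2 kcal/mol in at least four cases in five: the margin to keep. What the median correction gives here, 13.0 kcal/mol, misses the computed 13.1 kcal/mol by 0.1 kcal/mol: inside the margin.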